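`Clc1cccc([N:2]=[N+:6]=[N-:1])c1.C[C:4]1=[CH:8]C1`

The ring of five atoms in which the bonds change runs from N2 through N6 and N1 to C8 and C4, and back to N2. Three of these atoms belong to the azide group of `Clc1cccc([N:2]=[N+:6]=[N-:1])c1`, a benzene ring that carries this group and a chlorine atom meta to each other. N2 is the nitrogen attached to the benzene ring, N6 is the central nitrogen with the formal positive charge, and N1 is the terminal nitrogen with the formal negative charge. The other two atoms are the doubly bonded carbons of `C[C:4]1=[CH:8]C1`, a ring of three carbons with a methyl group on one alkene carbon. C4 bears that methyl group, C8 bears one hydrogen, and a methylene carbon links the two.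

In the reaction, N2-C4 forms between the nitrogen bearing the aryl group and the carbon bearing the methyl group, and N1-C8 forms at the other end of the azide group. C4-C8 drops to a single bond, and N2-N6 drops to a single bond as well. N1 and N6 are drawn with a double bond between them on both sides of the arrow, and the product carries no formal charges.

The product, `C[C@@:4]12C[C@@H:8]1[N:1]=[N:6][N:2]2c1cccc(Cl)c1`, is bicyclic: a five-membered ring of three nitrogens and two carbons shares C4 and C8 with a three-membered ring completed by the methylene carbon. The methyl group ends on C4, a ring-fusion carbon with no hydrogen, and C8 is the other ring-fusion carbon, still with its hydrogen. The aryl group stays on N2, with the chlorine still meta on the benzene ring, so the aryl and methyl groups stand on neighbouring atoms of the new five-membered ring.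

A card of this reaction's class is counted over 52 reactions that we have computed ourselves, each with a path that joins its two ends; each is, as drawn, a 1,3-dipolar cycloaddition of an azide to an alkene; all of them pair an azide with a cyclopropene. At ωB97M-V/def2-TZVP//B3LYP-D3(BJ)/def2-SVP in the gas phase, all energies are electronic; a barrier counts from the separated molecules. From 13.7 kcal/mol to 15.8 kcal/mol run the middle eight tenths of the card's barriers; the median of all is 14.8 kcal/mol. With each member left out in turn, the median of the others misses its barrier by 0.9 kcal/mol on the mean and comes within two kcal/mol for 90% of them. This reaction's own estimate, made without it, is 14.7 kcal/mol. Calculated, the barrier is 14.8 kcal/mol. Among the card's barriers this one lies inside the span that holds eight of ten. At 0.1 kcal/mol too low, the estimate's miss is smaller than the card's mean error of 0.9 kcal/mol. At the saddle point, N2-C4: between 2.21 Å and 2.31 Å in eight of ten of the card's reactions, 2.25 Å by the card's estimate, 2.33 Å in the calculation; N1-C8: between 2.19 Å and 2.26 Å in eight of ten of the card's reactions, 2.23 Å by the card's estimate, 2.19 Å in the calculation. By how far its bonds have changed, this is an early transition state.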